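`CC(=O)O/[CH:5]=[CH:8]\[CH2:1][O:6][C:7]#[N:9]>>CC(=O)O[C@H:5]([CH:8]=[CH2:1])[N:9]=[C:7]=[O:6]`

`CC(C)O/[CH:5]=[CH:8]\[CH2:1][O:6][C:7]#[N:9]>>CC(C)O[C@@H:5]([CH:8]=[CH2:1])[N:9]=[C:7]=[O:6]`

The pair shown is made of two reactions of a single class: from left to right as drawn, a [3,3]-sigmatropic rearrangement of an allylic cyanate or thiocyanate to an isocyanate or isothiocyanate each time.

The acetoxy member and the isopropoxy member both turn on the same six labelled atoms: C5, C8 and C1 of a three-carbon chain, and O6, C7 and N9 of the cyanate on the C1 end of that chain. On the left-hand side of each reaction, C5 and C8 share a double bond, and C1 is a methylene carrying O6. O6 is bonded to C7, and C7 has a triple bond to N9. The right-hand side of each reaction is an isocyanate on C5, with a vinyl end made up of C8 and C1. In both reactions the N9-C5 bond forms and the O6-C1 bond breaks. C1-C8 rises to a double bond and C8-C5 drops to a single bond. C7-O6 rises to a double bond, and N9-C7, triple on the left-hand side, is double on the right-hand side. The one group that is changed is the group on C5, attached through its oxygen: an acetoxy group in the acetoxy member and an isopropoxy group in the isopropoxy member. On both sides of each reaction it sits directly on C5, an atom whose bonds change.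

Two reaction energies within 1.0 kcal/mol of each other are too close to call; otherwise the more negative one is named as the lower; only the kind of energy changes; level and medium stay B3LYP-D3(BJ)/def2-SVP and the gas phase; for both members the reaction energy is taken between the reactant and the product, each at its lowest located minimum, right-hand side less left-hand side; neither kind of energy has structures of its own: structures and harmonic frequencies are those of B3LYP-D3(BJ)/def2-SVP; in the free energies the temperature is 298.15 K and each molecule is an ideal gas at 1 atm.

In electronic energy, -28.8 kcal/mol is computed as the reaction energy of the acetoxy member, -25.0 kcal/mol as that of the isopropoxy member, so that the acetoxy member lies 3.8 kcal/mol lower.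

The reaction energies in free energy are -29.6 kcal/mol (the acetoxy member) and -25.6 kcal/mol (the isopropoxy member): the acetoxy member is lower in reaction energy by 4.0 kcal/mol.

The isopropoxy member's reaction energy less the acetoxy member's equals the energy of an exchange on paper, in which the isopropoxy member's reaction runs forwards and the acetoxy member's backwards.

Between electronic energy and free energy the shifts in reaction energy are -0.8 kcal/mol for the acetoxy member, -0.6 kcal/mol for the isopropoxy member; the difference reads +3.8 kcal/mol in electronic energy and +4.0 kcal/mol in free energy and so changes by 0.2 kcal/mol.

From 147 reactions of this class 205 pairs were formed and counted: signs aside, the median is 0.6 kcal/mol for a reaction energy's shift and 0.7 kcal/mol for a difference's change, and 1.3 kcal/mol bounds the change in eight pairs out of ten; 151 pairs can be ranked in electronic energy, and in free energy the ranking is unchanged in 121, reversed in none and lost, as too close, in 30; this pair was itself counted.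

If a further pair from the class is to be judged, take the difference in free energy to be its value in electronic energy: within 1.3 kcal/mol of that value eight times out of ten; the ranking is kept in 121 of 151 ranked pairs; single reaction energies are shifted no more than differences in this class: 0.6 kcal/mol against 0.7 kcal/mol in the median; the accuracy of the harmonic treatment is not what these counts test.

This pair: a change of 0.2 kcal/mol in the difference, within the 1.3 kcal/mol that covers eight pairs in ten; the acetoxy member stays the lower member, in electronic energy and in free energy.

How often such an estimate holds was counted on some computed cases of the class; for further cases it may hold less often.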